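Note to self on one step, drawn here with its labels: `C[N+:9](=[CH2:2])[CH2-:7].COC(OC)[C:1]#[CH:6]>>COC(OC)[C:1]1=[CH:6][CH2:2][N:9](C)[CH2:7]1`.

The forecaster's first thought on seeing these structures was that the molecule on the left would act as a strong, electron-rich dipole. The step drawn here, read from left to right, is a 1,3-dipolar cycloaddition of an azomethine ylide to an alkyne. Partner A is `[CH2:2]=[N+:9]([CH2-:7])C`, which bears C2, C7 and N9, and partner B is `[CH:6]#[C:1]C(OC)OC`, which bears C1 and C6.

Going through the drawing atom by atom helps me here. In partner A, N9 bears a methyl group and a formal positive charge. N9 is double-bonded to C2 and single-bonded to C7, and C7 carries the formal negative charge. In partner B, C1 and C6 share the triple bond; C1 bears the dimethoxymethyl group and C6 bears the terminal hydrogen. C2 must bond to C6 and C7 must bond to C1, so a ring of five atoms closes around N9, and a double bond stays between C1 and C6. C2-N9 drops to a single bond.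

The forecaster reasoned that partner A was an unstabilized ylide. It reasoned that partner B was only a modestly activated alkyne, with no strong electron-withdrawing group. The forecaster concluded that this pairing should set the height of the climb from the complex, and it guessed a figure for that climb.

The forecaster reasoned that the step should be very exothermic, since two new sigma bonds would replace pi bonding. It concluded that the transition state should be early, with both forming bonds still long.

The forecaster also reasoned that the acetal would make C1 harder to reach than the open terminal carbon C6. It concluded that C2-C6 should be the shorter forming bond at the transition state and that C7-C1 should be the longer one, and it guessed a length for each.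

Time for the calculation: the level is ωB97M-V/def2-TZVP//B3LYP-D3(BJ)/def2-SVP in the gas phase, the energies are given in enthalpy and a barrier is counted from the complex of the two partners, unless something else is named. How high is the step? The calculation gives a barrier that comes to 2.6 kcal/mol above the complex of the two partners, in enthalpy at ωB97M-V/def2-TZVP//B3LYP-D3(BJ)/def2-SVP in the gas phase. The blind forecast of 10.0 kcal/mol for the barrier in enthalpy above the complex of the two partners at ωB97M-V/def2-TZVP//B3LYP-D3(BJ)/def2-SVP in the gas phase turned out 7.4 kcal/mol too high. The whole step comes out at a -81.6 kcal/mol reaction energy between the minima at the two ends of the path, in enthalpy at ωB97M-V/def2-TZVP//B3LYP-D3(BJ)/def2-SVP in the gas phase. On the form of the path, the path has a single stage.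

Next, the geometry of the ring as it closes. The optimised structure has C2-C6 measuring 2.57 Å at the transition state. The forecast of 2.25 Å for C2-C6 turned out 0.32 Å too short. The other new bond is the one between C7 and C1, and here the same structure has C7-C1 measuring 2.54 Å. The forecast of 2.40 Å for C7-C1 turned out 0.14 Å too short, which counts as a hit. For scale, I note C2-C6 measuring 1.50 Å at the product end of the path and C7-C1 measuring 1.51 Å.

Now the partners, each taken alone at the transition state. The electronic distortion energy of partner A at B3LYP-D3(BJ)/def2-SVP in the gas phase, 3.4 kcal/mol, is smaller than that of partner B, 4.7 kcal/mol. The contact between them comes to an electronic interaction energy of -14.0 kcal/mol between the two distorted partners at the transition state at B3LYP-D3(BJ)/def2-SVP in the gas phase.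

The frontier orbitals are worth a line in these notes. Partner A has the HOMO of partner A at -4.2 eV at B3LYP-D3(BJ)/def2-SVP, and partner B has the LUMO of partner B at 0.7 eV at B3LYP-D3(BJ)/def2-SVP. The gap from the HOMO of partner B to the LUMO of partner A at B3LYP-D3(BJ)/def2-SVP, 7.4 eV, is larger than the gap from the HOMO of partner A to the LUMO of partner B at B3LYP-D3(BJ)/def2-SVP, 4.9 eV.

What about the electrons? By bond order is meant the Wiberg bond order in the IAO basis, by charge the IAO charge, at B3LYP-D3(BJ)/def2-SVP. Between the partners, partner A has given up 0.14 e of charge at the transition state, and partner B has taken up 0.14 e of charge at the transition state. For the two carbons of partner A, the path opens with C2 with a charge of -0.37 e at the reactant end of the path and C7 with a charge of -0.39 e. The same pair then stands at C2 with a charge of -0.32 e at the transition state and C7 with a charge of -0.31 e. For the alkyne carbons, the path opens with C6 with a charge of -0.20 e at the reactant end of the path and C1 with a charge of -0.06 e. That pair then stands at C6 with a charge of -0.24 e at the transition state and C1 with a charge of -0.09 e.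

How far have the two new bonds come? C2-C6 has made 16% of its change in bond order, and C7-C1 has made 15% of its change in bond order. In plain bond orders, the bond order of C2-C6 at the transition state, 0.19, and that of C7-C1, 0.17, are about the same. At the transition state, C2-C6 and C7-C1 are about equally far along, and the calculation has a synchronicity of 0.98 at the transition state. Among the bonds already present in the partners, the calculation has a C2-N9 bond order of 1.36 at the transition state, an N9-C7 bond order of 1.37 and a C6-C1 bond order of 2.67. On average the two forming bonds stand at 16% of their change in bond order. The blind forecast that the transition state would be early holds: the transition state is early.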